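The question is how high the barrier of the step `CCOC(=O)C1=C(C)N[C@@H](SCC)[N@+:1]([CH2:5][CH:3]=[CH2:9])([O-:7])[C@H]1c1cccc(O)c1>>CC1=C(C(OCC)=O)[C@H](c2cccc(c2)O)[N:1]([O:7][CH2:9][CH:3]=[CH2:5])[C@H](SCC)N1` lies, and how long C9-O7 and C5-N1 are at its transition state.

On seeing the structures, the forecaster pictured one concerted cyclic transition state spanning O7, N1, C5, C3 and C9. As drawn, the step is a [2,3]-sigmatropic shift of an N-allyl amine oxide. As drawn, N1 bears a formal positive charge and O7 a formal negative one; C9-O7 forms, C5-N1 breaks, C3-C5 becomes a double bond and C9-C3 turns into a single bond.

The forecaster expected a clearly exothermic step because the charge-separated nitrogen-oxygen unit would be neutralised. The forecaster reasoned that the substituted ring carbons on both sides of N1 would weaken C5-N1. It also argued that the carbon bearing the ethylthio group would make the ring nitrogen a better leaving partner. These effects should lower the barrier and give an early transition state. The forecaster thought that in the gas phase the strongly basic oxide oxygen might accept a weak contact from the ring amine hydrogen or the phenol group. Losing part of that contact at the saddle point should raise the barrier a little. For the geometry, the forecaster expected C5-N1 to be clearly stretched at the saddle point. It reasoned that C9-O7 would be long there, though the cyclic arrangement should hold O7 and C9 fairly close.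

Numbers mean gas-phase electronic energy, counted from the reactant-side minimum. The origin of energies and geometries is OrbMol v2, a neural network potential.

The height comes first: the calculation returns a barrier of 22.6 kcal/mol. The blind guess of 19.0 kcal/mol for the barrier lies 3.6 kcal/mol under the calculated value. Next comes a reaction energy of -15.5 kcal/mol, between the minima at either end. The barrier comes from one starting conformer.

Now the geometry of the saddle point. The bond orders are Wiberg's, computed with GFN2-xTB. Within the allyl unit the computed structure carries a bond order of 1.44 for C3-C5 in the transition state and a bond order of 1.46 for C9-C3. The two bonds to N1 and O7 stand at a bond order of 0.40 for C5-N1 and a bond order of 0.41 for C9-O7.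

For the breaking bond, the optimised structures have C5-N1 measuring 1.51 Å at the path's start and C5-N1 at 1.95 Å at the transition state. The forecast of 2.00 Å for C5-N1 is 0.05 Å longer than the calculated value. The forming bond shows C9-O7 of length 1.96 Å in the transition structure and C9-O7 at 1.43 Å at the end of the path. The blind guess of 2.10 Å for C9-O7 at the saddle point is 0.14 Å longer than the calculated value. The potential stands in for ωB97M-V in def2-TZVPD. To match DFT on like steps, the energy of the saddle point was lowered by three tenths of a kcal/mol.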